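Which groups sit on or next to the reacting atoms? The reaction as drawn is `C=CC[N+:5](=[CH2:1])[O-:7].C1[CH:8]=[CH:3]1>>C=CC[N:5]1[CH2:1][C@@H:8]2C[C@@H:3]2[O:7]1`. As drawn, from left to right, this step is a 1,3-dipolar cycloaddition of a nitrone to an alkene.

What does the nitrone bring to the step? Three of its atoms react in a row. C1 is a methylene end, bearing two hydrogens and joined to N5 by a double bond. N5 carries the formal positive charge and an allyl group. O7 is bonded to N5 alone and carries the formal negative charge.

What does the alkene bring? The alkene is cyclopropene. C8 and C3 are joined by a double bond, and each bears one hydrogen. Both are also bonded to one methylene carbon, which closes a three-membered ring. That ring is the whole of the substitution at C8 and C3.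

Which bonds change? C1-C8 forms, joining the methylene end of the nitrone to one alkene carbon. O7-C3 forms, joining the oxygen to the other alkene carbon. C1-N5 drops to a single bond, and C8-C3 drops to a single bond. The allyl group holds no reacting atom, and its carbon-carbon double bond is drawn unchanged in the product. At the saddle point the reacting atoms form a ring of five atoms, and the shape is exo.

What is new in the product `C=CC[N:5]1[CH2:1][C@@H:8]2C[C@@H:3]2[O:7]1`? A five-membered ring of N5, C1, C8, C3 and O7 has closed, and it shares C8 and C3 with the three-membered ring. N5 and O7 now bear no formal charge, and N5 keeps its allyl group.

Gas phase, electronic energies, barriers from the complex of the two partners; the geometries come from B3LYP-D3(BJ)/def2-SVP. From the separated molecules this step's barrier at B3LYP-D3(BJ)/def2-SVP reads 0.1 kcal/mol; they first bind to a complex 4.9 kcal/mol below them, and from that complex the barriers here are counted. The depth of the complex is no sharp number here: in a double-zeta basis close partners borrow each other's basis functions, and that lowers both the complex and the transition state by a few kcal/mol against the separated molecules. The barrier of this step: 5.0 kcal/mol at B3LYP-D3(BJ)/def2-SVP; 7.8 kcal/mol at ωB97M-V/def2-TZVP; the move, +2.8 kcal/mol. Over 386 steps of the class, computed alike, that change has a median of +2.8 kcal/mol; its middle eight tenths run from +1.4 kcal/mol to +4.1 kcal/mol: this step lies inside that span. Add the class's median to a barrier at B3LYP-D3(BJ)/def2-SVP: in eight of ten or more of these steps the sum lay within 1.4 kcal/mol of the barrier at ωB97M-V/def2-TZVP; on a next step of the class allow for as much. For this step too the sum came within the allowance: 7.8 kcal/mol, 0.0 kcal/mol from its barrier at ωB97M-V/def2-TZVP; without the median added the miss is 2.8 kcal/mol; this step is itself among the 386 steps counted.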